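Read from left to right, the step as drawn is `CC[C:8]#[N+:2][CH2-:7].CCN(C)[C:1]#[N:6]>>CCN(C)[C:1]1=[N:6][CH2:7][N:2]=[C:8]1CC`. One reactant, `[CH2-:7][N+:2]#[C:8]CC`, presents three reacting atoms in a chain: C8, N2 and C7. C8 bears an ethyl group and no other substituent. N2 stands in the middle of the chain, bonded to C8 and to C7, with a formal positive charge and no group of its own. C7 is a methylene end, with two hydrogens and a formal negative charge. The other reactant, `CCN(C)[C:1]#[N:6]`, presents two reacting atoms, C1 and N6, joined by a triple bond. C1 bears a nitrogen substituent, and that nitrogen carries one ethyl group and one methyl group. N6 has no substituent at all.

As drawn, from left to right, this step is a 1,3-dipolar cycloaddition of a nitrile ylide to a nitrile.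

Two bonds form in this step. C8-C1 forms between the carbon that bears the ethyl group and the carbon that bears the substituted nitrogen. C7-N6 forms between the methylene end of the ylide and the unsubstituted nitrogen of the nitrile. The drawing marks no bond as breaking. What it fixes is connectivity and formal charge; how far each new bond has come at any point of the path stands outside it. C1-N6 is drawn as a triple bond in the nitrile and as a double bond in the product. C7-N2 is drawn as a single bond on both sides. N2 carries a triple bond on the left of the arrow and a double bond on the right, and the formal charges on N2 and C7 have no counterpart in the product, which is drawn neutral at every atom.

The product, `CC[C:8]1=[N:2][CH2:7][N:6]=[C:1]1N(C)CC`, is a five-membered ring of three carbons and two nitrogens. Around that ring the drawn sequence runs C1, N6, C7, N2, C8 and back to C1. In the product C1 keeps its substituted nitrogen, C8 keeps its ethyl group, and C7, still a methylene, stands between the ring nitrogens N6 and N2. The two double bonds of the ring each end at a nitrogen, and C8-C1 links the two carbons that carry them.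

Counted from the complex of the two partners, the energies are electronic, at B3LYP-D3(BJ)/def2-SVP in the gas phase; how far a bond has come is measured by the share made of its change in Wiberg bond order from end to end of the path. 13.3 kcal/mol up to the saddle point, -61.0 kcal/mol from end to end of the path. The saddle point has C8-C1 at 2.38 Å (bond order 0.23) and C7-N6 at 2.35 Å (bond order 0.20). 21%: so far, on the mean, the two forming bonds have come at the saddle point; over 37 steps of the class, computed alike, the median is 23%, and the middle eight tenths run from 18% to 24%: this step lies inside that span. Halved at the median of their reaction energies, -58.2 kcal/mol, these steps show a median of 22% at the saddle points of the more downhill half and of 24% in the other half: in this class the bonds have come less far at the saddle points of the more downhill steps; this step is of the more downhill half. Beside two other classes computed alike, from the most downhill on, each with its median reaction energy and the median of how far the bonds have come at its saddle points: this step's own class, 37 steps: -58.2 kcal/mol, 23%; 179 steps of the kind a [4+2] cycloaddition of an alpha-oxoketene with a carbonyl compound to a 1,3-dioxin-4-one: -23.6 kcal/mol, 23%; 92 steps of the kind an uncatalysed transfer of two hydrogens from an alcohol to an imine: +4.0 kcal/mol, 51%. Eight of ten or more of the steps of this step's class keep within 5 points of its median; allow for as much on a next step of the class; less far the more downhill that next step is.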